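Question: for the hydrogen shift `Cc1cc[nH:3][cH:6]1>>CC1=[C-:6][NH2+:3]C=C1`, how does the barrier move when the same stationary points are evaluated at other levels of theory?

Answer. Two bonds carry the step as drawn: C6-H6 breaks and N3-H6 forms. In the reactant `Cc1cc[nH:3][cH:6]1`, H6 sits on the ring carbon C6, which is bonded directly to the ring nitrogen N3 on one side and to the methyl-bearing carbon on the other. N3 already holds one hydrogen of its own. In the product `CC1=[C-:6][NH2+:3]C=C1`, H6 has moved to the neighbouring atom, so N3 now bears two hydrogens and a formal positive charge, while C6 is left with a formal negative charge. The five-membered ring itself stays closed, and the methyl group takes no part. The hydrogen travels between two atoms that are bonded to each other, so at the saddle point the reacting atoms C6, H6 and N3 form a ring of three atoms.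

The saddle point and the minima on both sides of it were optimised at B3LYP-D3(BJ)/def2-SVP in the gas phase; each of the other levels enters as a single point on those geometries. What is open is this: how high is the climb to the saddle point, and by how much does the answer change from one level to the next?

The convention comes before any energy: barriers are counted from the minimum at the reactant end of the path; unless something else is named they are given in electronic energy, in the gas phase, at B3LYP-D3(BJ)/def2-SVP.

The shifts are taken one level after another, starting with the dispersion term alone. The calculation gives the following for the correction: at B3LYP-D3(BJ)/def2-SVP, in electronic energy, the D3(BJ) dispersion term moves the barrier, counted from the minimum at the reactant end of the path, by 0.3 kcal/mol, which counts as about the same. Next comes the change to another level with another basis set, where the calculation finds that, in electronic energy in the gas phase, the change from B3LYP-D3(BJ)/def2-SVP to M06-2X/def2-TZVP//B3LYP-D3(BJ)/def2-SVP lowers the barrier, counted from the minimum at the reactant end of the path, by 2.3 kcal/mol. For the remaining level the calculation finds that, in electronic energy in the gas phase, the change from B3LYP-D3(BJ)/def2-SVP to ωB97M-V/def2-TZVP//B3LYP-D3(BJ)/def2-SVP lowers the barrier, counted from the minimum at the reactant end of the path, by 3.4 kcal/mol.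

Now the barriers themselves, in the same order of levels. With the dispersion term left out, the calculation gives a barrier in electronic energy above the minimum at the reactant end of the path at B3LYP/def2-SVP//B3LYP-D3(BJ)/def2-SVP in the gas phase that comes to 91.9 kcal/mol. The next level in the sequence yields a barrier in electronic energy above the minimum at the reactant end of the path at M06-2X/def2-TZVP//B3LYP-D3(BJ)/def2-SVP in the gas phase that comes to 89.3 kcal/mol. The remaining level yields a barrier in electronic energy above the minimum at the reactant end of the path at ωB97M-V/def2-TZVP//B3LYP-D3(BJ)/def2-SVP in the gas phase that comes to 88.2 kcal/mol.

What does the step cost between its two minima, with separated formal charges drawn in the product? At the geometry's own level the calculation gives an 80.9 kcal/mol reaction energy in electronic energy between the minima at the two ends of the path at B3LYP-D3(BJ)/def2-SVP in the gas phase. With the dispersion term left out it gives an 81.3 kcal/mol reaction energy in electronic energy between the minima at the two ends of the path at B3LYP/def2-SVP//B3LYP-D3(BJ)/def2-SVP in the gas phase. The next level gives a 77.4 kcal/mol reaction energy in electronic energy between the minima at the two ends of the path at M06-2X/def2-TZVP//B3LYP-D3(BJ)/def2-SVP in the gas phase. The remaining level gives a 75.7 kcal/mol reaction energy in electronic energy between the minima at the two ends of the path at ωB97M-V/def2-TZVP//B3LYP-D3(BJ)/def2-SVP in the gas phase.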